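`C1CC1[N+:6](=[CH2:7])[O-:9].C/[CH:5]=[CH:3]/C(F)(F)F`

Five atoms make up the ring in which the bonds change: C7, N6 and O9 on one side, C3 and C5 on the other. The reaction as drawn is `C1CC1[N+:6](=[CH2:7])[O-:9].C/[CH:5]=[CH:3]/C(F)(F)F>>C[C@H:5]1[O:9][N:6](C2CC2)[CH2:7][C@@H:3]1C(F)(F)F`. As drawn, from left to right, this step is a 1,3-dipolar cycloaddition of a nitrone to an alkene. The nitrone `[CH2:7]=[N+:6]([O-:9])C1CC1` carries a cyclopropyl group on N6, a methylene end at C7 and the oxygen O9, with a formal plus charge on N6 and a formal minus charge on O9. The alkene `C/[CH:5]=[CH:3]/C(F)(F)F` has a methyl group on C5 and a trifluoromethyl group on C3, trans across the double bond. The product `C[C@H]1ON(C2CC2)C[C@@H]1C(F)(F)F` holds a ring of five atoms with the oxygen bonded to the nitrogen, and the cyclopropyl group stays on that nitrogen.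

Reading across the arrow, C7-C3 forms and O9-C5 forms, which gives two new bonds. C7-N6 drops to a single bond, and C3-C5 drops to a single bond. C7 and O9 are the two ends of the nitrone, C3 and C5 the two carbons of the alkene, so each end meets one carbon. The methyl group ends up on C5, bonded to O9, and the trifluoromethyl group on C3, bonded to C7.

On the numbers that come next, unless something else is named, barriers are counted from the complex of the two partners and given in electronic energy, in the gas phase, at B3LYP-D3(BJ)/def2-SVP. The transition state computed for this step is the endo one; the exo one lies lower in energy. Endo and exo go by the alkene's methyl group here, and not by its trifluoromethyl group. Bond orders are Wiberg bond orders in the IAO basis and charges are IAO charges.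

The pair to watch along the computed path is C7-C3 and O9-C5: the point at 24% of the stretch of the path in which the bonds change has an electronic energy at B3LYP-D3(BJ)/def2-SVP in the gas phase of 9.2 kcal/mol above the complex of the two partners, with 2.60 Å for C7-C3 (bond order 0.10), 2.36 Å for O9-C5 (0.13).

Where does the transition state lie? The transition state lies at 53% of the stretch of the path in which the bonds change. At that point of the path C7, C3, O9 and C5 are again the atoms to look at: the point at 53% of the stretch of the path in which the bonds change has an electronic energy at B3LYP-D3(BJ)/def2-SVP in the gas phase of 14.3 kcal/mol above the complex of the two partners, with 2.23 Å for C7-C3 (bond order 0.36), 2.06 Å for O9-C5 (0.37). For the height of the climb, the calculation gives a 14.3 kcal/mol barrier in electronic energy above the complex of the two partners at B3LYP-D3(BJ)/def2-SVP in the gas phase. Right beside it stands a 17.3 kcal/mol barrier in electronic energy above the complex of the two partners at ωB97M-V/def2-TZVP//B3LYP-D3(BJ)/def2-SVP in the gas phase.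

How far have C7-C3 and O9-C5 come at the transition state? Early or late is judged here by the bond orders: on average the two forming bonds have come 38% of their way at the transition state (early under 40%, late over 60%), which makes it early; the place on the way, in per cent of the stretch, is a second measure.

Do C7-C3 and O9-C5 change together or one after the other? Along the path O9-C5 and C7-C3 change together. The path has a single stage. Bond by bond, C7-C3 has made half of its change by 61% of the stretch of the path in which the bonds change, and O9-C5 has made half of its change by 61% of that stretch. Looking at the saddle point alone, O9-C5 and C7-C3 are about equally far along at the transition state.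

In the calculation, the path goes on beyond the point at 53% of the stretch of the path in which the bonds change: the energy there is still 37.3 kcal/mol above the minimum at the product end of the path. The step as a whole comes out at a -23.0 kcal/mol reaction energy in electronic energy between the minima at the two ends of the path at B3LYP-D3(BJ)/def2-SVP in the gas phase.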